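Question: for the reaction `[H]/N=C/[N:2]=[CH2:9].C[N:6](C)[CH3:7]>>[H]/N=C/[N:2]([CH2:9][N:6](C)C)[CH3:7]`, how high is the barrier and what does the transition state look like?

The forecaster's first thought was of a group transfer in a small ring. What the drawn structures show is this. N6-C9 forms, C7-N2 forms, and C7-N6 breaks. C9-N2 drops to a single bond. The methyl carbon C7 leaves one nitrogen and arrives at the other, and the reacting atoms N2, C9, N6 and C7 form a ring of four atoms at the transition state. To name the molecules, partner A is `[H]/N=C/[N:2]=[CH2:9]`, which bears N2 and C9, and partner B is `C[N:6](C)[CH3:7]`, which bears N6 and C7.

The forecaster reasoned that a methyl carbon passing between two nitrogens would want them on opposite sides of it, on a line. It argued that a ring of this size could not offer such a line, and that the carbon would have to move across in a bent arrangement. The forecaster thought that N6 would have to hand its lone pair to C9 while still keeping part of its hold on C7. It judged, mistakenly, that neither molecule carried a group that could polarise the arrangement and ease the passage; in fact the imidoyl group on N2 is a π acceptor that can stabilise negative charge on that nitrogen. The barrier was expected to lie beyond that of an ordinary polar addition. On the look of the saddle point, the forecaster assumed that all the bonds would reorganise in step, so that the transition state should be central. The breaking bond from the methyl carbon to N6 was expected to be stretched past its normal length. The forming bond from N6 to C9 was expected to be about as long as the breaking one, in a balanced four-centre geometry.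

Now the calculation, beginning with the geometry. The bond that breaks starts with a C7-N6 distance of 1.45 Å at the reactant end of the path, and the optimised saddle point has a C7-N6 distance of 2.07 Å at the transition state. On this stretch, the forecast of 2.10 Å for C7-N6 came out 0.03 Å too long, which counts as a hit. The other bond of the methyl carbon shows a C7-N2 distance of 2.20 Å, on its way to a C7-N2 distance of 1.45 Å at the product end of the path. The contact between the amine nitrogen and the methylene carbon comes next: the saddle point has an N6-C9 distance of 1.48 Å at the transition state, against an N6-C9 distance of 1.44 Å at the product end of the path. For that bond, the blind forecast of 2.00 Å for N6-C9 at the transition state came out 0.52 Å too long.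

How far has each bond come? A convention is needed here: by bond order is meant the Wiberg bond order in the IAO basis, by charge the IAO charge, at B3LYP-D3(BJ)/def2-SVP. In the computed bond orders, N6-C9 has made 91% of its change in bond order at the transition state, while C7-N6 has made 56% of its change in bond order. For the bond that brings the methyl carbon to N2, C7-N2 has made 40% of its change in bond order. The sequence is plain for two pairs: along the path C7-N2 lags behind N6-C9, and along the path C7-N6 lags behind N6-C9. The forecaster's guess that all the bonds would reorganise in step does not hold. Electron density moves between the molecules as well: partner B has given up 0.34 e of charge at the transition state. Over all of them, the three forming and breaking bonds have made 62% of their change in bond order on average at the transition state. The blind forecast that the transition state would be central does not hold: this is a late transition state.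

What does it cost to reach this point? For the energies, the level is ωB97M-V/def2-TZVP//B3LYP-D3(BJ)/def2-SVP in the gas phase and the energies are given in electronic energy, unless something else is named; a barrier is counted from the separated molecules. A split of the barrier into parts is available at the level of the geometry: the 33.9 kcal/mol of electronic energy to distort partner A, the 62.0 kcal/mol of electronic energy to distort partner B and the electronic interaction energy of -49.2 kcal/mol between them add up to the barrier of 46.7 kcal/mol in electronic energy above the separated molecules at B3LYP-D3(BJ)/def2-SVP in the gas phase. With another functional on the same geometry, the climb comes out as a barrier of 52.8 kcal/mol in electronic energy above the separated molecules at M06-2X/def2-TZVP//B3LYP-D3(BJ)/def2-SVP in the gas phase. The reference value for this answer is a barrier of 52.5 kcal/mol in electronic energy above the separated molecules at ωB97M-V/def2-TZVP//B3LYP-D3(BJ)/def2-SVP in the gas phase. The blind forecast of 55.0 kcal/mol for the barrier in electronic energy above the separated molecules at ωB97M-V/def2-TZVP//B3LYP-D3(BJ)/def2-SVP in the gas phase came out 2.5 kcal/mol too high.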